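I start from the drawing: `O=S(=O)(c1ccccc1)[CH:8]=[N+:3]=[N-:4].CO[C:6]#[CH:5]>>CO[C:6]1=[CH:5][N:4]=[N:3][C@H:8]1S(=O)(=O)c1ccccc1`. C8 carries one hydrogen and the phenylsulfonyl group, and N3 and N4 hang on it as a chain. C6 carries the methoxy group through its oxygen. C5 carries one hydrogen. C6 and C5 share the triple bond. On the right side I count a ring of five atoms: C8, N3, N4, C5, C6. C8 still has its hydrogen and its sulfonyl group there. I commit to the bonds: C8-C6 forms and N4-C5 forms. C8-N3 drops to a single bond, and C6-C5 drops to a double bond.

The step drawn here, read from left to right, is a 1,3-dipolar cycloaddition of a diazo compound to an alkyne.

How high should the barrier be? The forecaster reasoned, probably mistakenly, that the phenylsulfonyl group would make C8 a good electrophilic end; in a diazo compound the carbon is normally the nucleophilic end and the terminal nitrogen the electrophilic one. It reasoned that the methoxy group would push electron density into the triple bond, mainly toward C5. The forecaster thought the two partners would be well matched in energy. On its premise of an electrophilic C8, joining C8 to C6 would suit the polarity less well than joining C8 to C5. The barrier should therefore lie somewhat above the lowest of its kind.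

And the reaction energy? Trading two pi bonds for two sigma bonds should release much energy. The forecaster argued that the new ring would bring no aromatic gain. It judged the sulfonyl diazo compound a rather stable dipole at the start. The step should be clearly favourable but should fall short of what an aromatic product would give.

Now I fix the convention: energies are given in electronic energy at ωB97M-V/def2-TZVP//B3LYP-D3(BJ)/def2-SVP in the gas phase, unless something else is named, and a barrier is counted from the separated molecules. At the saddle point the calculation finds a 16.4 kcal/mol barrier in electronic energy above the separated molecules at ωB97M-V/def2-TZVP//B3LYP-D3(BJ)/def2-SVP in the gas phase. The blind forecast of 18.0 kcal/mol for the barrier in electronic energy above the separated molecules at ωB97M-V/def2-TZVP//B3LYP-D3(BJ)/def2-SVP in the gas phase lies 1.6 kcal/mol over the calculated value and counts as a hit.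

That is the bare electronic energy, and I go on from it. With zero-point energy I write a 17.2 kcal/mol barrier in electronic energy with zero-point energy above the separated molecules at ωB97M-V/def2-TZVP//B3LYP-D3(BJ)/def2-SVP in the gas phase. The enthalpy of activation is the enthalpy difference between the saddle point and the separated molecules, with zero-point and thermal energy included. For this step I note a 16.7 kcal/mol barrier in enthalpy above the separated molecules at ωB97M-V/def2-TZVP//B3LYP-D3(BJ)/def2-SVP in the gas phase. Free energy comes next, and I write a 30.3 kcal/mol barrier in free energy (harmonic, 1 atm) above the separated molecules at ωB97M-V/def2-TZVP//B3LYP-D3(BJ)/def2-SVP in the gas phase. The treatment of the low modes brings me to a 30.8 kcal/mol barrier in free energy (low modes after Grimme, 1 atm) above the separated molecules at ωB97M-V/def2-TZVP//B3LYP-D3(BJ)/def2-SVP in the gas phase. The standard state is the last thing I vary. On the harmonic side I note a 28.4 kcal/mol barrier in free energy (harmonic, 1 M) above the separated molecules at ωB97M-V/def2-TZVP//B3LYP-D3(BJ)/def2-SVP in the gas phase. With the Grimme treatment I note a 28.9 kcal/mol barrier in free energy (low modes after Grimme, 1 M) above the separated molecules at ωB97M-V/def2-TZVP//B3LYP-D3(BJ)/def2-SVP in the gas phase.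

Now I go to where the step leads. The step has a -57.1 kcal/mol reaction energy in electronic energy between the minima at the two ends of the path at B3LYP-D3(BJ)/def2-SVP in the gas phase. It has a -57.8 kcal/mol reaction energy in electronic energy between the minima at the two ends of the path at ωB97M-V/def2-TZVP//B3LYP-D3(BJ)/def2-SVP in the gas phase. It also has a -63.9 kcal/mol reaction energy in electronic energy between the separate, relaxed molecules of the two sides at ωB97M-V/def2-TZVP//B3LYP-D3(BJ)/def2-SVP in the gas phase. The blind forecast of -42.0 kcal/mol for the reaction energy in electronic energy between the separate, relaxed molecules of the two sides at ωB97M-V/def2-TZVP//B3LYP-D3(BJ)/def2-SVP in the gas phase lies 21.9 kcal/mol over the calculated value.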